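`Clc1ccccc1[C:7]1=[CH:8][C@H:1]([B:3]2OCCO2)[CH:5]=[CH:6]1`

The core is a five-membered carbon ring, and two groups hang on it. The boron group is a second five-membered ring, made of boron, two oxygens and two carbons. In the drawing, C1 is the one saturated ring carbon, and it bears a hydrogen and B3. Next to C1 stands C5, which is double-bonded to C6. On the other side of C1 stands C8, which is double-bonded to C7. The chlorophenyl group sits on C7.

The reaction as drawn is `Clc1ccccc1[C:7]1=[CH:8][C@H:1]([B:3]2OCCO2)[CH:5]=[CH:6]1>>Clc1ccccc1[C:7]1=[CH:6][C@@H:5]([B:3]2OCCO2)[CH:1]=[CH:8]1`.

The step drawn here, read from left to right, is a [1,5]-sigmatropic shift of a boryl group around a cyclopentadiene ring.

The two sides of this step are mirror images of one molecule, which a drawing without stereo marks does not show: the step is degenerate.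

On paper, B3-C5 forms and B3-C1 breaks. C5-C6 drops to a single bond, and C7-C8 drops to a single bond. C1-C8 rises to a double bond, and C6-C7 rises to a double bond.

From the structures one would expect boron to bridge the C1-C5 edge through its empty p orbital. The ring's pi system should stay partly delocalised during that bridging. The forecaster reasoned that the two oxygens on boron would weaken this bridge and raise the barrier, and it guessed a figure for the climb. The forecaster assumed two ends of equal energy and expected a transition state at the midpoint. The two boron-carbon bonds should then be equally long there and should change together. The path should run in one smooth stage over a single saddle.

Unless the sentence names something else, read every energy as electronic energy at B3LYP-D3(BJ)/def2-SVP in the gas phase and every barrier as measured from the minimum at the reactant end of the path. By bond order is meant the Wiberg bond order in the IAO basis, by charge the IAO charge.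

At B3 the two bonds to watch are B3-C5 and B3-C1. 25% of the way along the stretch of the path in which the bonds change, the electronic energy at B3LYP-D3(BJ)/def2-SVP in the gas phase lies 6.8 kcal/mol above the minimum at the reactant end of the path; B3-C5 measures 2.08 Å (bond order 0.18), B3-C1 measures 1.61 Å (0.80).

Where does the transition state lie? The transition state comes at 50% of the stretch of the path in which the bonds change. The blind forecast that the transition state would be central holds: early or late is judged here by the bond orders: on average the two forming and breaking bonds have come 52% of their way at the transition state (early under 40%, late over 60%), which makes it central; the place on the way, in per cent of the stretch, is a second measure.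

How high is that saddle? The calculation gives a barrier of 13.6 kcal/mol above the minimum at the reactant end of the path, in electronic energy at ωB97M-V/def2-TZVP//B3LYP-D3(BJ)/def2-SVP in the gas phase. The path's own figure is a barrier of 13.3 kcal/mol above the minimum at the reactant end of the path, in electronic energy at B3LYP-D3(BJ)/def2-SVP in the gas phase. The blind forecast of 16.0 kcal/mol for the barrier in electronic energy above the minimum at the reactant end of the path at B3LYP-D3(BJ)/def2-SVP in the gas phase proved 2.7 kcal/mol too high.

Do the two boron-carbon bonds change together or one after the other? B3-C5 has made half of its change by 47% of the stretch of the path in which the bonds change, and B3-C1 has made half of its change by 51% of that stretch. As to the sequence, the blind forecast that the two bonds would change together along the path is left without a verdict here. The forecast that the path would run in one stage holds: along the path the bonds change in one stage.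

Beyond the saddle the bonds to look at are again B3-C5 and B3-C1. 76% of the way along the stretch of the path in which the bonds change, the electronic energy at B3LYP-D3(BJ)/def2-SVP in the gas phase lies 7.2 kcal/mol above the minimum at the reactant end of the path; B3-C5 measures 1.61 Å (bond order 0.80), B3-C1 measures 2.11 Å (0.17).

From the point at 76% of that stretch the energy has 6.8 kcal/mol yet to fall to the minimum at the product end of the path. The step has a reaction energy that comes to 0.4 kcal/mol between the minima at the two ends of the path, in electronic energy at B3LYP-D3(BJ)/def2-SVP in the gas phase.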